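`C/[N:3]=[N+:4](\C)[N-:5]c1ccccc1.FC(F)(F)[C:1]#[CH:8]>>C[N:3]1[N:4](C)[N:5](c2ccccc2)[CH:8]=[C:1]1C(F)(F)F`

`C/[N:3]=[N+:4](\C)[N-:5]c1ccccc1.CS[C:1]#[CH:8]>>CS[C:1]1=[CH:8][N:5](c2ccccc2)[N:4](C)[N:3]1C`

The two reactions shown share their class: either one, taken from left to right as drawn, is a 1,3-dipolar cycloaddition of an azimine to an alkyne.

The trifluoromethyl member has a trifluoromethyl group on the alkyne carbon C1 where the methylthio member has a methylthio group. The left-hand side of each reaction holds two molecules. One is the azimine, a chain of three nitrogen atoms: N3 carries a methyl group and a double bond to N4, N4 carries a methyl group and a formal positive charge, and N5 carries a phenyl group and a formal negative charge. The other is the alkyne, with the triple bond C1-C8 and a hydrogen on C8. The right-hand side of each reaction is one neutral molecule, a five-membered ring in which N3, N4, N5, C8 and C1 stand in that sequence. Two bonds are new on that side: N3-C1 forms and N5-C8 forms. No link between labelled atoms is gone. N3-N4 drops to a single bond, and C1-C8, triple on the left-hand side, is a double bond on the right-hand side. The changed group sits directly on C1 on both sides. On the left-hand side C1 is an alkyne carbon; on the right-hand side C1 is a ring atom bonded to N3 and C8, and the group stands on an atom of the new bond N3-C1.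

Two reaction energies within 1.0 kcal/mol of each other are too close to call; otherwise the more negative one is named as the lower; the same structures, those optimised at B3LYP-D3(BJ)/def2-SVP, are used at both levels; right-hand side less left-hand side, taken between the separate, relaxed molecules of the two sides: that is either member's reaction energy; neither the kind of energy nor the medium changes: each number is an electronic reaction energy in the gas phase.

The reaction energies at B3LYP-D3(BJ)/def2-SVP are -63.7 kcal/mol (the trifluoromethyl member) and -58.9 kcal/mol (the methylthio member), so that the trifluoromethyl member lies 4.8 kcal/mol lower.

For the reaction energy at B3LYP-D3(BJ)/def2-TZVP the calculation returns -54.6 kcal/mol for the trifluoromethyl member and -50.2 kcal/mol for the methylthio member; the two differ by 4.4 kcal/mol, with the trifluoromethyl member the lower.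

The methylthio member's reaction energy less the trifluoromethyl member's equals the energy of an exchange on paper, in which the methylthio member's reaction runs forwards and the trifluoromethyl member's backwards.

From B3LYP-D3(BJ)/def2-SVP to B3LYP-D3(BJ)/def2-TZVP, +9.1 kcal/mol is the shift of the trifluoromethyl member's reaction energy and +8.7 kcal/mol that of the methylthio member's; the difference was +4.8 kcal/mol and becomes +4.4 kcal/mol: a change of 0.4 kcal/mol.

In this class, where 570 pairs of 377 reactions are counted, a reaction energy shifts by 9.5 kcal/mol in the median, a difference by 1.1 kcal/mol (sizes only); eight in ten differences change by 1.8 kcal/mol at most; for the 447 pairs that can be ranked at B3LYP-D3(BJ)/def2-SVP, the ranking at B3LYP-D3(BJ)/def2-TZVP is the same in 411, reversed in none and too close to call in 36; this pair is part of that count.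

If the pair is a new one of this class, no correction is applied: the difference at B3LYP-D3(BJ)/def2-SVP is taken over at B3LYP-D3(BJ)/def2-TZVP, and eight times out of ten that misses by 1.8 kcal/mol or less; of the 447 ranked pairs the ranking survives in 411; single reaction energies are shifted at least twice as much, 9.5 kcal/mol against 1.1 kcal/mol in the median; what is measured is the change of level, not the error of either level.

In this pair the difference changes by 0.4 kcal/mol, within the rule's 1.8 kcal/mol; at B3LYP-D3(BJ)/def2-SVP as at B3LYP-D3(BJ)/def2-TZVP, the lower reaction energy belongs to the trifluoromethyl member.

How often such an estimate holds was counted on some computed cases of the class; for further cases it may hold less often.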